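`C=C/[CH:2]=[N+:4](\C)[CH2-:8].C[Se][CH:5]=[CH2:7]>>C=C[C@@H:2]1[N:4](C)[CH2:8][CH2:7][C@H:5]1[Se]C`

`C/[N+:4]([CH2-:8])=[CH:2]\[C:6](C)=O.C[Se][CH:5]=[CH2:7]>>C[Se][C@H:5]1[C@H:2]([C:6](C)=O)[N:4](C)[CH2:8][CH2:7]1`

The pair shown is made of two reactions of a single class: from left to right as drawn, a 1,3-dipolar cycloaddition of an azomethine ylide to an alkene each time.

The single change between the two structures is the group on C2: a vinyl group in the vinyl member and, in the acetyl member, an acetyl group bonded through its carbonyl carbon C6. On the left-hand side of each reaction stand two molecules. One is the azomethine ylide, with the double bond C2-N4, a positive formal charge on N4 and a negative formal charge on the methylene end C8. The other is the alkene, with the double bond C5-C7 and a methylseleno group on C5. On the right-hand side stands one uncharged molecule, built on a saturated ring of five atoms: C2, N4, C8, C7 and C5. This molecule has two bonds that the left-hand side lacks, C2-C5 and C8-C7. C2-N4 and C5-C7 each drop to a single bond. In both members the changed group sits directly on C2, an atom whose bonds change: on the left-hand side it is attached to the ylide carbon, on the right-hand side to the ring carbon between N4 and C5.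

Reactants and products keep the structures optimised at B3LYP-D3(BJ)/def2-SVP, at whichever level their energy is computed; a reaction energy is, for both members, the difference between the separate, relaxed molecules of the two sides, left-hand side subtracted from right-hand side; lower means further towards the negative; at 1.0 kcal/mol or less apart, two reaction energies are too close to call; the reaction energies compared are electronic ones, for the gas phase. At B3LYP/def2-SVP, -52.1 kcal/mol is computed as the reaction energy of the vinyl member, -43.6 kcal/mol as that of the acetyl member; the two differ by 8.5 kcal/mol, with the vinyl member the lower. For the reaction energy at B3LYP-D3(BJ)/def2-SVP the calculation returns -60.5 kcal/mol for the vinyl member and -52.3 kcal/mol for the acetyl member: the vinyl member is lower in reaction energy by 8.2 kcal/mol. Run the acetyl member's reaction forwards and the vinyl member's backwards, on paper: the energy of that exchange is the acetyl member's reaction energy less the vinyl member's. The shifts from B3LYP/def2-SVP to B3LYP-D3(BJ)/def2-SVP are -8.4 kcal/mol (the vinyl member) and -8.7 kcal/mol (the acetyl member); the difference between the two changes by 0.3 kcal/mol, from +8.5 kcal/mol to +8.2 kcal/mol. Within the class (381 counted pairs from 354 reactions), the median sizes are 7.8 kcal/mol for the shift of a reaction energy and 0.7 kcal/mol for the change of a difference; in eight pairs out of ten the change stays at 1.3 kcal/mol or less; a lower member is named at B3LYP/def2-SVP in 302 pairs; at B3LYP-D3(BJ)/def2-SVP that member stays lower in 269, gives way in 2, and the call is too close in 31; this pair was itself counted. If the pair is a new one of this class, no correction is applied: the difference at B3LYP/def2-SVP is taken over at B3LYP-D3(BJ)/def2-SVP, and eight times out of ten that misses by 1.3 kcal/mol or less; the ranking is kept in 269 of 302 ranked pairs; for a single reaction energy the median shift is 7.8 kcal/mol, two times the difference's 0.7 kcal/mol or more; agreement between the two settings is counted; the accuracy of either level is a separate matter. The rule, applied to this pair, misses by 0.3 kcal/mol, within the 1.3 kcal/mol allowed; the ranking is the same both times: the vinyl member lies lower at B3LYP/def2-SVP and at B3LYP-D3(BJ)/def2-SVP.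

How often such an estimate holds was counted on some computed cases of the class; for further cases it may hold less often.

With the geometries unchanged, a better level, ωB97M-V/def2-TZVP, gives reaction energies of -69.6 kcal/mol for the vinyl member and -59.9 kcal/mol for the acetyl member.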